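Two molecules stand on the left of this step. In `COC(=O)[N-:9][N+:7](C)=[CH2:4]` a methoxycarbonyl group sits on N9, which carries the negative charge. N9 is bonded to N7, which carries the positive charge and a methyl group, and N7 is joined by a double bond to C4, a methylene end. In `OC[C:3]#[CH:8]` a triple bond joins C3 and C8: C3 bears the hydroxymethyl group and C8 bears one hydrogen. The reaction as drawn is `COC(=O)[N-:9][N+:7](C)=[CH2:4].OC[C:3]#[CH:8]>>COC(=O)[N:9]1[N:7](C)[CH2:4][CH:8]=[C:3]1CO`.

As drawn, from left to right, this step is a 1,3-dipolar cycloaddition of an azomethine imine to an alkyne.

The right-hand side shows what has to change. The drawn product `COC(=O)[N:9]1[C:3](CO)=[CH:8][CH2:4][N:7]1C` holds a five-membered ring. C4-C8 forms, joining the methylene end to the carbon that bears the hydrogen. N9-C3 forms, joining the nitrogen with the methoxycarbonyl group to the carbon with the hydroxymethyl group. C4-N7 drops to a single bond. C8-C3, triple on the left, is drawn double on the right, inside the ring. The formal charges on N7 and N9 are gone from the drawn product.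

The drawing gives no heights and no timing, and for these the path itself has to be followed. Unless something else is named, an energy here is an electronic energy at B3LYP-D3(BJ)/def2-SVP in the gas phase and a barrier is counted from the complex of the two partners. Throughout, the bond orders are of Wiberg's kind, in the IAO basis.

The pairs of atoms to look at are C4 with C8 and N9 with C3. On the computed path, once 25% of the stretch of the path in which the bonds change lies behind, the electronic energy at B3LYP-D3(BJ)/def2-SVP in the gas phase has come to 5.1 kcal/mol above the complex of the two partners; C4-C8 measures 2.34 Å (bond order 0.23), N9-C3 measures 2.43 Å (0.15).

Where does the transition state lie? 29% of the stretch of the path in which the bonds change lies before the transition state.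

And how far have the bond changes come there? Judged by how far the bond changes have come at the transition state, 22% on average (under 40% early, over 60% late), the transition state is early; the per cent of the stretch says where it lies on the way, which is another measure.

How high is this transition state? The calculation finds a 5.2 kcal/mol barrier at B3LYP-D3(BJ)/def2-SVP in the gas phase, in electronic energy, above the complex of the two partners. Beside it stands an 8.0 kcal/mol barrier at ωB97M-V/def2-TZVP//B3LYP-D3(BJ)/def2-SVP in the gas phase, in electronic energy, above the complex of the two partners.

Do C4-C8 and N9-C3 change together or one after the other? Along the path N9-C3 lags behind C4-C8. C4-C8 is half changed at 43% of the stretch of the path in which the bonds change, and N9-C3 is half changed at 60% of that stretch.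

The atoms to look at again are C4, C8, N9 and C3, the four that close the new ring with N7. Then, in the calculation, once 97% of the stretch of the path in which the bonds change lies behind, the electronic energy at B3LYP-D3(BJ)/def2-SVP in the gas phase has come to 51.6 kcal/mol below the complex of the two partners; C4-C8 measures 1.53 Å (bond order 0.99), N9-C3 measures 1.59 Å (0.93).

The path goes on beyond the point at 97% of that stretch: the energy there is still 13.9 kcal/mol above the minimum at the product end of the path. For the step as drawn, the calculation gives a -65.5 kcal/mol reaction energy at B3LYP-D3(BJ)/def2-SVP in the gas phase, in electronic energy, between the minima at the two ends of the path.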